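In `CO/[C:5](=[N:1]\C)[N-:4][N+:3]#[C:6]C1CCC1>>CO[c:5]1[n:1](C)[c:6](C2CCC2)[n:3][n:4]1`, the bond to be made is C6-N1, and no bond has to be broken. The step drawn here, read from left to right, is a ring closure of an N-imidoyl nitrile imine to a 4H-1,2,4-triazole. The reactant is a neutral molecule with two formal charges, negative on N4 and positive on N3. Its backbone is an open chain running N1, C5, N4, N3, C6. N1 and C6 are the two ends of that chain, and N1 carries a methyl group. C5 carries a methoxy group, bound through oxygen, and C6 a cyclobutyl group, bound through a ring carbon. The product is a five-membered ring of three nitrogen atoms and two carbon atoms, with no formal charge on any atom. C5-N1 drops to a single bond, and N4-C5 rises to a double bond. C6-N3, a triple bond in the reactant, stands as a double bond in the product. In the ring, C5 lies between N1 and N4, and C6 between N1 and N3. N1 is bonded to three carbon atoms, the methyl carbon, C5 and C6, while N3 and N4 are adjacent and bear no substituent. C6 has two bonded neighbours in the reactant, N3 and the cyclobutyl carbon, and three in the product, with N1 added. A reaction energy is the difference between the reactant and the product, each at its lowest located minimum; both levels are run on one set of geometries, from B3LYP-D3(BJ)/def2-SVP; all energies are electronic energies in the gas phase. The reaction energy of this step is -52.1 kcal/mol at B3LYP-D3(BJ)/def2-SVP, -59.0 kcal/mol at ωB97M-V/def2-TZVP; the shift is -6.9 kcal/mol. Within the class, over 65 counted steps, the shift has a median of -7.5 kcal/mol, eight of ten from -8.4 kcal/mol to -6.3 kcal/mol; among those counted, this step lies inside that span. With a further step of this class in hand, the estimate of the reaction energy at ωB97M-V/def2-TZVP is the value at B3LYP-D3(BJ)/def2-SVP less 7.5 kcal/mol, usually to within 1.2 kcal/mol (how far that span reaches from its median); that margin is on the change of level alone. This step by the rule: -52.1 kcal/mol less 7.5 kcal/mol comes to -59.6 kcal/mol, where ωB97M-V/def2-TZVP gives -59.0 kcal/mol, a gap of 0.6 kcal/mol, inside the margin; taken over unchanged, the value at B3LYP-D3(BJ)/def2-SVP would lie 6.9 kcal/mol from the one at ωB97M-V/def2-TZVP.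

How often such an estimate holds was counted on some computed cases of the class; for further cases it may hold less often.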